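`FC(F)(F)c1ccc([N:9]=[N+:8]=[N-:4])cc1.N#C/[CH:5]=[CH:3]\C#N`

Let us start with what sits on the reacting atoms as drawn. N9 of the azide carries a benzene ring, and that ring has a trifluoromethyl group para to N9. N4, at the other end of the azide, carries no substituent. On the alkene, C5 and C3 each hold one hydrogen and one cyano group, and the two cyano groups are drawn cis across the double bond.

We write the step out in full: `FC(F)(F)c1ccc([N:9]=[N+:8]=[N-:4])cc1.N#C/[CH:5]=[CH:3]\C#N>>N#C[C@@H:5]1[N:9](c2ccc(C(F)(F)F)cc2)[N:8]=[N:4][C@@H:3]1C#N`.

The step drawn here, read from left to right, is a 1,3-dipolar cycloaddition of an azide to an alkene.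

Reading across the arrow, N9-C5 and N4-C3 are the two new bonds. C5-C3 drops to a single bond, and N9-N8 drops to a single bond. The product is drawn with a ring of five atoms: N9, N8, N4, C3 and C5.

At the saddle point the reacting atoms form a ring of five atoms. We take that saddle point and the minima on both sides as optimised at B3LYP-D3(BJ)/def2-SVP, and every other level we look at today is a single point on those geometries. So we have two questions on the board. How high is the saddle point above the separated molecules? And how far does that number differ from level to level?

What follows is electronic energy at B3LYP-D3(BJ)/def2-SVP in the gas phase, with each barrier counted from the separated molecules, wherever nothing else is named.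

For the saddle point the calculation gives a 14.7 kcal/mol barrier at B3LYP-D3(BJ)/def2-SVP in the gas phase, in electronic energy, above the separated molecules. The two sides of our equation come out with a reaction energy of -14.8 kcal/mol at B3LYP-D3(BJ)/def2-SVP in the gas phase, in electronic energy, between the separate, relaxed molecules of the two sides.

Now we take a level that shares its functional with the geometry's own level and has another basis set, B3LYP-D3(BJ)/6-31G(d). As a single point it gives a 13.0 kcal/mol barrier at B3LYP-D3(BJ)/6-31G(d)//B3LYP-D3(BJ)/def2-SVP in the gas phase, in electronic energy, above the separated molecules. For the two sides we write down a reaction energy of -16.0 kcal/mol at B3LYP-D3(BJ)/6-31G(d)//B3LYP-D3(BJ)/def2-SVP in the gas phase, in electronic energy, between the separate, relaxed molecules of the two sides. Set against B3LYP-D3(BJ)/def2-SVP, B3LYP-D3(BJ)/6-31G(d)//B3LYP-D3(BJ)/def2-SVP lowers the barrier, counted from the separated molecules, by 1.7 kcal/mol; both barriers are in electronic energy in the gas phase.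

Next we change functional and basis set at once and turn to M06-2X/def2-TZVP. This single point returns a 22.0 kcal/mol barrier at M06-2X/def2-TZVP//B3LYP-D3(BJ)/def2-SVP in the gas phase, in electronic energy, above the separated molecules. Beside it we note a reaction energy of -15.8 kcal/mol at M06-2X/def2-TZVP//B3LYP-D3(BJ)/def2-SVP in the gas phase, in electronic energy, between the separate, relaxed molecules of the two sides. Set against B3LYP-D3(BJ)/def2-SVP, M06-2X/def2-TZVP//B3LYP-D3(BJ)/def2-SVP raises the barrier, counted from the separated molecules, by 7.3 kcal/mol; both barriers are in electronic energy in the gas phase.

The final level on our board is ωB97X-D/def2-TZVP. Here the saddle point comes out with a 22.1 kcal/mol barrier at ωB97X-D/def2-TZVP//B3LYP-D3(BJ)/def2-SVP in the gas phase, in electronic energy, above the separated molecules. The two sides come out with a reaction energy of -16.1 kcal/mol at ωB97X-D/def2-TZVP//B3LYP-D3(BJ)/def2-SVP in the gas phase, in electronic energy, between the separate, relaxed molecules of the two sides. Set against B3LYP-D3(BJ)/def2-SVP, ωB97X-D/def2-TZVP//B3LYP-D3(BJ)/def2-SVP raises the barrier, counted from the separated molecules, by 7.4 kcal/mol; both barriers are in electronic energy in the gas phase.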